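The bond joining two aromatic rings is the part that moves in both of these molecules. You asked: which of the two needs more energy to carry that bond through the plane? Let us begin at the drawings and work forward.

The first is `c1[nH]c(c(Cl)[cH:6]c1-[c:5]1nc(-c2ccccc2)[n:3][n:4]1-[c:1]1[n:2]ccc[c:7]1C)=O`, case A. Its axis is N4-C1, running from the nitrogen N4 of a triazole ring to the carbon C1 of a pyridine ring. The second is `n1[c:14](cccc1)-[c:15]1nc([s:13][c:11]1-[c:12]1[c:8](ccc[cH:10]1)C)-c1c(C)cccc1`, case B. Its axis is C11-C12, running from the carbon C11 of a thiazole ring to the carbon C12 of a benzene ring.

In each the step is a rotation about the bond between two aromatic rings, through the flat form. Here is what is alike: in both, a five-membered ring meets a six-membered ring, and four ring atoms flank the axis, two on either side. Here is what differs: case A enters its five-membered ring through a nitrogen, and case B enters through a carbon. The neural network potential OrbMol v2 gave both geometries and energies.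

Take the first drawing atom by atom. Around N4-C1 of case A, C7 bears a methyl group, N2 is bare, C5 bears an aryl ring and N3 is bare. Now let the rings turn and pair those atoms up. Going through the plane brings C5 of case A past N2 and N3 past C7. Follow the angle along the path. The twist of one ring against the other of case A goes from about 50° in the form it leaves to 5° in the transition structure and to about 75° in the form it reaches. Where C5 of case A passes N2, H6···N2 closes to 2.59 Å in the transition state. Counting starts at the first minimum, with gas-phase electronic energy. The path over the top carries a barrier of 3.9 kcal/mol for case A. One starting conformer of each molecule was followed. The step of case A ends 1.3 kcal/mol above its start.

The second drawing gets the same reading. Around C11-C12 of case B, S13 is bare, C15 bears an aryl ring, C10 bears a hydrogen and C8 bears a methyl group. Again the flanking atoms pair up during the turn. Going through the plane brings C15 of case B past C10 and S13 past C8. Next comes the angle on this path. The angle between the two ring planes of case B reads 2° at the saddle point, against about 80° in the form it leaves and about 65° in the form it reaches. Where C15 of case B passes C10, the nearest approach is C14···H10 at 2.23 Å. That neighbouring pyridine ring has its own single bond to the thiazole. The group joined through C15-C14 of case B turns as well. The calculation places a saddle point 10.5 kcal/mol above the start for case B. The end of case B lies 2.9 kcal/mol above the start.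

Keep two cautions beside these figures. The potential approximates ωB97M-V with def2-TZVPD. Each figure also belongs to one route. One way over the top was found per molecule, and more may exist. Now set the two results side by side, and you have the answer to your question. Case B has the higher barrier, 6.6 kcal/mol above that of case A. Look past the axis before you read that gap: the triazole also carries a phenyl ring, C5 carries a pyridone ring with chlorine on it, and the thiazole carries a methylphenyl ring at its far carbon. These molecules differ in more than the groups beside the axis.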